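Given `CO[C@:2]12[CH:6]=[CH:5][C@H:9]([C:10](=O)[O:3]1)[CH:4]=[C:1]2SC>>CO[c:2]1[cH:6][cH:5][cH:9][cH:4][c:1]1SC.O=[C:10]=[O:3]`, which bonds change, and how high is the barrier of the step? The step drawn here, read from left to right, is a retro-Diels-Alder loss of carbon dioxide from the bicyclic adduct of a 2-pyrone and an alkyne. Two bonds have to break, C9-C10 and C2-O3, and no bond forms between atoms that were apart. The reactant has C2 and C9 as its bridgeheads. C2 bears a methoxy group and O3, and C9 bears a hydrogen and C10. Three links join these two atoms: the double bond C5-C6, the double bond C4-C1, and the lactone link O3-C10, in which C10 also carries a carbonyl oxygen. C1 stands next to C2 and carries a methylthio group. The carbocycle through C1, C2, C6, C5, C9 and C4 has six members. The lactone link leaves as carbon dioxide, in which O3-C10 rises to a double bond. The carbocycle becomes a benzene ring: C9-C5, C9-C4, C6-C2 and C2-C1 gain double-bond character, while C5-C6 and C4-C1 give up double-bond character. In that ring C2 bears the methoxy group, C1 the methylthio group and C9 its hydrogen alone. Measured from the reactant at its lowest located minimum, the two barriers share one level, B3LYP-D3(BJ)/def2-SVP in the gas phase, which also gave geometries and harmonic frequencies; in this class one molecule passes through the saddle point. Vibrations keep half a quantum each even at absolute zero: the zero-point energy; its change on the way to the saddle point goes into the barrier. A correction of -1.0 kcal/mol leads from this step's barrier of 8.9 kcal/mol in electronic energy to 7.9 kcal/mol with zero-point energy. Counted over 356 of the class's steps, the correction has a median of -1.7 kcal/mol; the middle four fifths reach from -1.9 kcal/mol to -1.5 kcal/mol; the step told here lies over that range. A margin of 0.2 kcal/mol around the electronic barrier less 1.7 kcal/mol took in at least four in five of these steps: keep it for a further step. On this step the rule predicts 7.2 kcal/mol, the calculation finds 7.9 kcal/mol, 0.7 kcal/mol away, outside the margin.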